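Two drawings, one arrow. `c1(-[c:2]2[n:10][n:5][c:8](C)[n:11][n:3]2)ccc(cc1)C(=O)N[C@@H]1c2c(O)noc2CCC1.C1C[C@H]2[CH:4]=[CH:7][C@@H]1C2>>C1c2onc(c2[C@@H](NC(=O)c2ccc(cc2)[C@@:2]23[N:3]=[N:11][C@@:8](C)([N:5]=[N:10]2)[C@@H:7]2[C@@H]4C[C@@H](CC4)[C@@H:4]23)CC1)O`. I read the left side first. The substrate holds a six-membered ring of two carbons and four nitrogens: C2, N3, N11, C8, N5, N10. C8 carries a methyl group. C2 carries a benzene ring, and an amide stands para to the ring bond. The norbornene has its double bond between C4 and C7. Now the right side. C2-C4 is a new bond. C8-C7 is a new bond. C4-C7 falls to a single bond. N5-N10 rises to a double bond, and so does N3-N11. All four nitrogens stay in the product. The drawing shows a cycloaddition of an alkene to a tetrazine, as far as the bicycle that still holds nitrogen.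

I commit to the structures and turn to a forecast. The forecaster was shown the structures, the changing bonds, the method and what was asked, but no number. The forecaster expected the four ring nitrogens to give the tetrazine a low-lying acceptor orbital. It expected the bent double bond of the norbornene to be a good donor. The forecaster expected a fairly early transition state with both new bonds long. The forecaster reasoned that the partners would lose part of their mutual binding at the transition state, and that this would add to the barrier. It expected the aryl group with its amide to help slightly. It expected the methyl group to hinder little. It also expected a cost because both ring carbons carry a substituent. The forecaster expected only slight asynchrony because the alkene is nearly symmetric. It reasoned that conjugation of the aryl group with the ring would resist pyramidalization at C2. It reasoned that C8 with its small methyl group would pyramidalize more easily. The forecaster concluded that C8-C7 would be a little more advanced than C2-C4.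

Now the calculation. The neural network potential OrbMol v2 gave both geometries and energies. The potential was built to copy ωB97M-V/def2-TZVPD. Energies and geometries both include a correction from a small network trained on related steps at the potential's target DFT level. Counting starts at the complex of the two partners, in gas-phase electronic energy. I commit to the height of the step. It carries a 14.9 kcal/mol barrier. The blind guess of 18.0 kcal/mol for the barrier was 3.1 kcal/mol too high. Between the two sides I write down a -22.0 kcal/mol reaction energy between the minima at either end. A single arrangement and conformer of the partners was followed, and a lower one is not ruled out.

The saddle point comes next. The charges and the Wiberg bond orders are from GFN2-xTB. Around C2 I note N10-C2 with a bond order of 1.22 at the transition state and C2-N3 with a bond order of 1.26. Around C8 I note C8-N5 with a bond order of 1.22 and C8-N11 with a bond order of 1.25. Between the nitrogens I find N5-N10 with a bond order of 1.56 and N3-N11 with a bond order of 1.51. In the norbornene part I find C4-C7 with a bond order of 1.52. For the two new bonds I find C2-C4 with a bond order of 0.26 and C8-C7 with a bond order of 0.29.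

Then the distances. The product gives me a yardstick, with C2-C4 at 1.56 Å at the path's end and C8-C7 at 1.55 Å at the path's product end. Now I set beside them C2-C4 at 2.20 Å at the transition state. The guess of 2.25 Å for C2-C4 turned out 0.05 Å too long. For the other new bond I have C8-C7 of length 2.15 Å in the transition state. The guess of 2.20 Å for C8-C7 turned out 0.05 Å too long.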